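`C/[N+:2]([O-:1])=[CH:8]/C1CC1.COC[CH:3]=[CH2:7]`

Two bonds have to be made here, C8-C7 and O1-C3, and you can read both off the drawing: `C/[N+:2]([O-:1])=[CH:8]/C1CC1.COC[CH:3]=[CH2:7]>>COC[C@H:3]1[O:1][N:2](C)[C@@H:8](C2CC2)[CH2:7]1`. What happens to the old double bonds? C8-N2 drops to a single bond, and C7-C3 drops to a single bond. Now count along the new connections. O1, N2 and C8 come from one molecule, C3 and C7 from the other, so the reacting atoms form a ring of five atoms at the transition state. Its shape is exo, with methoxymethyl as the reference group. The step drawn here, read from left to right, is a 1,3-dipolar cycloaddition of a nitrone to an alkene.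

Now, how high is the barrier of this step? And when somebody quotes that figure, where is it counted from, and with which method? Those are your questions for today, so let us fix a convention. Unless the sentence names something else, read every energy as electronic energy at ωB97M-V/def2-TZVP on geometries from B3LYP-D3(BJ)/def2-SVP in the gas phase and every barrier as measured from the separated molecules. On that footing the calculation arrives at a barrier of 12.2 kcal/mol at ωB97M-V/def2-TZVP//B3LYP-D3(BJ)/def2-SVP in the gas phase, in electronic energy, above the separated molecules.

Where else can you start counting? The two partners also form a complex at the reactant end of the path, and that minimum is a starting point of its own. From there the climb comes out as a barrier of 17.3 kcal/mol at ωB97M-V/def2-TZVP//B3LYP-D3(BJ)/def2-SVP in the gas phase, in electronic energy, above the complex of the two partners. How far apart do the two starting points lie on the level that produced the geometries? Counted from the complex of the two partners the barrier in electronic energy at B3LYP-D3(BJ)/def2-SVP in the gas phase is 6.8 kcal/mol higher than counted from the separated molecules. One caution: in a basis of this size each partner borrows the other's basis functions once the two are close, which lowers the complex and the transition state by a few kcal/mol against the separated molecules (basis-set superposition).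

Now leave the structures alone and change only the method. What does each method give? Keeping the structures of the saddle point and of the minima on both sides as B3LYP-D3(BJ)/def2-SVP gave them, the barrier in electronic energy above the separated molecules in the gas phase is 7.4 kcal/mol at B3LYP-D3(BJ)/def2-SVP, 12.7 kcal/mol at B3LYP-D3(BJ)/def2-TZVP, 11.3 kcal/mol at M06-2X/6-311+G(d,p), 13.6 kcal/mol at M06-2X/def2-TZVP and 12.2 kcal/mol at ωB97M-V/def2-TZVP. And what is the shift in each case? Take the three comparisons in turn. Going from B3LYP-D3(BJ)/def2-SVP to B3LYP-D3(BJ)/def2-TZVP//B3LYP-D3(BJ)/def2-SVP, in electronic energy in the gas phase, raises the barrier, counted from the separated molecules, by 5.3 kcal/mol. Next, going from B3LYP-D3(BJ)/def2-SVP to M06-2X/6-311+G(d,p)//B3LYP-D3(BJ)/def2-SVP, in electronic energy in the gas phase, raises the barrier, counted from the separated molecules, by 3.9 kcal/mol. Then, going from B3LYP-D3(BJ)/def2-SVP to M06-2X/def2-TZVP//B3LYP-D3(BJ)/def2-SVP, in electronic energy in the gas phase, raises the barrier, counted from the separated molecules, by 6.2 kcal/mol.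

Where does the step lead? It closes the ring of `COC[C@@H:3]1[CH2:7][C@H:8](C2CC2)[N:2](C)[O:1]1`, with the methyl group on N2, the cyclopropyl group on C8 and the methoxymethyl group on C3. The path shows a -21.2 kcal/mol reaction energy at B3LYP-D3(BJ)/def2-SVP in the gas phase, in electronic energy, between the minima at the two ends of the path. The step has a -27.2 kcal/mol reaction energy at ωB97M-V/def2-TZVP//B3LYP-D3(BJ)/def2-SVP in the gas phase, in electronic energy, between the minima at the two ends of the path.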